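`C/[C:9](N)=[C:1](/O)[C:3](O)=[O:4]`

What has to be made and broken among C9, C1, C3 and O4 in `C/[C:9](N)=[C:1](/O)[C:3](O)=[O:4]>>C[C:9]1(N)[O:4][C:3](O)=[C:1]1O`?

The steps of one class all share one pattern of changing bonds between the same elements; in this step a carbon-oxygen bond forms, a carbon-carbon single bond becomes a double bond, a carbon-carbon double bond becomes a single bond and a carbon-oxygen double bond becomes a single bond; the members are steps that start from one molecule, taken from a public data set and computed anew. For the class it counts which bonds change and which of them share an atom, nothing else in the molecule; no member has more than 9 non-hydrogen atoms.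

What is the starting molecule? It is a carboxylic acid with an open chain of four carbons. C3 is the acid carbon, carrying a hydroxyl group and the doubly bonded O4. Its neighbour C1 carries a hydroxyl group of its own and is doubly bonded to C9. C9 carries an amino group and the methyl group.

Which bonds change? C9-O4 forms, joining the two ends of the stretch of atoms O4, C3, C1 and C9. No bond is lost outright. C1-C9 drops to a single bond, C3-C1 rises to a double bond, and C3-O4 drops to a single bond.

What is new in the product `C[C:9]1(N)[O:4][C:3](O)=[C:1]1O`? It holds a four-membered ring of one oxygen and three carbons, with the double bond now inside the ring. C9 has become a saturated ring carbon, bearing O4, C1, the amino group and the methyl group. O4 is now a ring oxygen between C9 and C3.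

On geometries from B3LYP-D3(BJ)/def2-SVP throughout: electronic energies in the gas phase, with barriers from the minimum at the reactant end of the path. Between B3LYP/def2-SVP and B3LYP-D3(BJ)/def2-SVP this step's barrier moves by +0.2 kcal/mol: from 54.1 kcal/mol to 54.3 kcal/mol. For that change the class's median is +0.3 kcal/mol over 123 steps computed alike; eight of ten lie between -0.2 kcal/mol and +0.7 kcal/mol; this step lies inside that span. A small median move, +0.3 kcal/mol: the allowance is what to mind; what carries over to a next step computed alike is the barrier at B3LYP/def2-SVP plus the class's median, with an allowance of 0.5 kcal/mol, as an estimate of the barrier at B3LYP-D3(BJ)/def2-SVP: the sum lay that near in eight of ten or more of the steps counted. With nothing added this step's barriers at B3LYP/def2-SVP and at B3LYP-D3(BJ)/def2-SVP lie 0.2 kcal/mol apart; once the median is added the distance is 0.1 kcal/mol (the sum: 54.4 kcal/mol): within the allowance. The 123 steps counted include this step.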